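A: Begin with what is drawn in `c1ccc2c(c1)N1[C@@H]([C@@H]3[C@H]2[N:7](Cc2ccc(C)cc2)CC3)CCC1.[CH3:6][Br:9]>>Cc1ccc(C[N@@+:7]2([CH3:6])CC[C@@H]3[C@H]4CCCN4c4ccccc4[C@@H]32)cc1.[Br-:9]`. N7 of the substrate carries three carbons and no hydrogen: a benzyl group with a methyl group para on its ring, a ring methylene and a ring methine. That methine is bonded to the fused benzene ring, and a second nitrogen, unlabelled, is bonded to the same benzene ring. C6 of the bromomethane carries three hydrogens and Br9, and no other carbon.

B: And the bonds that change?

A: N7-C6 forms and C6-Br9 breaks. In the product N7 bears four carbons and a positive formal charge, and Br9 stands alone as bromide. In kind, the step is a displacement of halide from an alkyl halide by a tertiary amine.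

B: That leaves several questions open. How long are the two bonds at the transition state? Do N7, C6 and Br9 stand in a line there? What are the bond orders, which partner gives up electrons, and how large is the barrier?

A: Take the lengths. The saddle point shows lengths of 1.98 Å for N7-C6 and 2.47 Å for C6-Br9 in the transition structure. For comparison, the calculation gives C6-Br9 of length 1.94 Å in the path's first minimum and N7-C6 at 1.50 Å in the path's last minimum.

B: And the line through the three atoms?

A: The optimised structure has an angle N7-C6-Br9 of 174° at the saddle.

B: What do the bond orders say about that same structure?

A: A word on terms: GFN2-xTB supplied both the charges and the Wiberg bond orders. Computed for the two bonds are an N7-C6 bond order of 0.38 at the transition state and a C6-Br9 bond order of 0.55.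

B: Which partner supplies the electrons for N7-C6?

A: Between the two partners, the substrate has given up charge at the saddle point, and the bromomethane has taken up charge at the transition state.

B: Now the height.

A: OrbMol v2 (a neural network potential) gave energies and coordinates. For the energy, counting starts at the separate molecules, in gas-phase electronic energy, where nothing else is named. The step has a 24.2 kcal/mol barrier. The path started from one starting conformer. The potential mimics ωB97M-V/def2-TZVPD.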